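The question: which bonds change in the step `Fc1cc(F)cc([C:1]#[N+:8][N-:10][C:3]2=[C:2]([CH3:4])CCC2)c1>>Fc1cc(F)cc(/[CH:1]=[N:8]/[N:10]=[C:3]2/CCC[C:2]2=[CH2:4])c1`, and between which atoms?

As drawn, the reactant `[CH3:4][C:2]1=[C:3]([N-:10][N+:8]#[C:1]c2cc(F)cc(F)c2)CCC1` has a difluorophenyl group on C1, the carbon end of the N8-C1 triple bond, with its two fluorine atoms meta to C1. N8 bears a positive formal charge and N10 a negative one. N10 is bonded to C3, a member of a five-membered carbon ring. C3 is joined by a double bond to C2, the neighbouring ring carbon, and C2 carries the methyl group C4. H4 is one of the three hydrogens on C4.

As drawn, from left to right, this step is a [1,6] shift of hydrogen from a methyl group, cis to the dipole on the far carbon of the vinyl group, to the nitrile carbon of an N-vinyl nitrile imine, giving an azine. This shift is one of two rival steps of this nitrile imine, and this calculation does not show it to beat the other, ring closure to a 4H-pyrazole.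

The product `[CH2:4]=[C:2]1CCC/[C:3]1=[N:10]/[N:8]=[CH:1]/c1cc(F)cc(F)c1` is uncharged as drawn, and both of its nitrogens, N8 and N10, have a double bond to carbon. Counted along the chain, C4 is position one and C1 is position six, with C2, C3, N10 and N8 between them. The H4-C4 bond breaks and the H4-C1 bond forms. C1 has no hydrogen in the reactant and the former H4 in the product; C4 has three hydrogens in the reactant and is a methylene end in the product. The N8-C1 bond is drawn triple on the reactant side and double on the product side. C3-N10 rises to a double bond. C2-C3 drops to a single bond. C4-C2 rises to a double bond, which stands outside the ring. The two formal charges of the reactant are gone on the product side.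

The geometries, the harmonic frequencies and the energies all come from one level, B3LYP-D3(BJ)/def2-SVP in the gas phase; both reaction energies are differences between the reactant and the product, each at its lowest located minimum, product side less reactant side; throughout this class one molecule becomes another; for the free energies every species is an ideal gas at 1 atm and 298.15 K; the entropy term is minus the temperature times the change of entropy, product side less reactant side, a plus sign for entropy lost. For this step the calculation gives a reaction energy of -21.7 kcal/mol in electronic energy and of -19.2 kcal/mol in free energy: its correction is +2.5 kcal/mol. Of this correction +0.1 kcal/mol is zero-point energy and thermal enthalpy and +2.4 kcal/mol the entropy term. Over 17,607 computed steps of every class in which one molecule becomes another (up to 26 non-hydrogen atoms), the corrections centre on a median of +0.1 kcal/mol, with four in five between -1.6 kcal/mol and +3.1 kcal/mol; for any such step of a class not counted here the rule by the count of molecules lets the electronic reaction energy stand as the estimate; margin 3.0 kcal/mol. In this class by itself 99 steps are counted: a median correction of +1.4 kcal/mol, with four in five from +0.6 kcal/mol to +2.5 kcal/mol; the step told here stands at the upper end of that range. To estimate the reaction energy in free energy of a further step of this class, add 1.4 kcal/mol to its electronic reaction energy and allow a margin of 1.1 kcal/mol (that range's widest reach from the median: at least four in five of the counted corrections are inside that margin); what the margin covers is the correction's spread, not the error of a reaction energy; the class's margin, 1.1 kcal/mol, is more than half of its median correction's 1.4 kcal/mol: the class's rule tells the sign of the correction rather than its size. Worked on this step, the rule by the count of molecules keeps -21.7 kcal/mol; the calculation has -19.2 kcal/mol; the two lie 2.5 kcal/mol apart, inside the count's margin of 3.0 kcal/mol. The class's rule on this step: -21.7 kcal/mol plus 1.4 kcal/mol gives -20.3 kcal/mol, which lies 1.1 kcal/mol from the computed -19.2 kcal/mol, inside the class's margin of 1.1 kcal/mol; of the two the class's rule lands nearer. On the same geometries the more reliable ωB97M-V/def2-TZVP gives this step an electronic reaction energy of -29.3 kcal/mol.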